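You asked: how high is the barrier of this step, and does it have one number?

Start with the drawing: `CO[C:7]([CH:2]=[CH2:6])=[CH2:9].COC(=O)[C:1](Br)=[CH2:3]>>COC(=O)[C@@:1]1(Br)[CH2:9][C:7](OC)=[CH:2][CH2:6][CH2:3]1`. In the diene, a methoxy group sits on C7, and C7 is joined to C9 and to C2, the inner carbon next to C6. In the dienophile, C1 carries a bromine atom and a methoxycarbonyl group, and its neighbour C3 is a plain methylene end. C6-C3 forms and C9-C1 forms, so a ring of six carbons closes. C2-C7 rises to a double bond. C6-C2, C7-C9 and C3-C1 each drop to a single bond. As drawn, from left to right, this step is a Diels-Alder reaction. The saddle point in question is exo, and its reacting atoms form a ring of six atoms.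

What should the structures alone lead one to think? The forecaster reasoned that the methoxy group on C7 pushed electron density into the diene, mostly onto C9. It reasoned that the ester group on C1 pulled density out of the dienophile. That pairing should shrink the gap between the frontier orbitals and bring the barrier down. The forecaster expected the change of two pi bonds into two sigma bonds to carry the reaction strongly downhill. It thought that the new quaternary carbon at C1 and the lost conjugation of the ester would temper that slightly.

Energies need a convention. Unless something else is named, an energy here is an electronic energy at ωB97M-V/def2-TZVP on geometries from B3LYP-D3(BJ)/def2-SVP in the gas phase, and a barrier is counted from the separated molecules. On that footing the step has a barrier in electronic energy above the separated molecules at ωB97M-V/def2-TZVP//B3LYP-D3(BJ)/def2-SVP in the gas phase that comes to 18.7 kcal/mol. The blind forecast of 17.5 kcal/mol for the barrier in electronic energy above the separated molecules at ωB97M-V/def2-TZVP//B3LYP-D3(BJ)/def2-SVP in the gas phase lies 1.2 kcal/mol under the calculated value and counts as a hit.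

What becomes of that barrier when only the level changes? Keeping the structures of the saddle point and of the minima on both sides as B3LYP-D3(BJ)/def2-SVP gave them, the barrier in electronic energy above the separated molecules in the gas phase is 11.2 kcal/mol at B3LYP-D3(BJ)/def2-SVP, 21.8 kcal/mol at B3LYP/6-31G(d), 15.1 kcal/mol at B3LYP-D3(BJ)/def2-TZVP, 14.5 kcal/mol at M06-2X/6-31G(d) and 18.7 kcal/mol at ωB97M-V/def2-TZVP. Three of these levels can also be read against the level of the geometries. Set against B3LYP-D3(BJ)/def2-SVP, B3LYP/6-31G(d)//B3LYP-D3(BJ)/def2-SVP raises the barrier, counted from the separated molecules, by 10.6 kcal/mol, both in electronic energy in the gas phase. Next, set against B3LYP-D3(BJ)/def2-SVP, B3LYP-D3(BJ)/def2-TZVP//B3LYP-D3(BJ)/def2-SVP raises the barrier, counted from the separated molecules, by 3.9 kcal/mol, both in electronic energy in the gas phase. Last, set against B3LYP-D3(BJ)/def2-SVP, M06-2X/6-31G(d)//B3LYP-D3(BJ)/def2-SVP raises the barrier, counted from the separated molecules, by 3.3 kcal/mol, both in electronic energy in the gas phase.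

Now to where the step leads. The path ends with a reaction energy in electronic energy between the minima at the two ends of the path at ωB97M-V/def2-TZVP//B3LYP-D3(BJ)/def2-SVP in the gas phase that comes to -34.9 kcal/mol. The geometry's own level has a reaction energy in electronic energy between the minima at the two ends of the path at B3LYP-D3(BJ)/def2-SVP in the gas phase that comes to -33.5 kcal/mol. The calculation also has a reaction energy in electronic energy between the separate, relaxed molecules of the two sides at ωB97M-V/def2-TZVP//B3LYP-D3(BJ)/def2-SVP in the gas phase that comes to -50.2 kcal/mol. The blind forecast of -38.0 kcal/mol for the reaction energy in electronic energy between the separate, relaxed molecules of the two sides at ωB97M-V/def2-TZVP//B3LYP-D3(BJ)/def2-SVP in the gas phase lies 12.2 kcal/mol over the calculated value.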